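`COC(=O)c1cc[n:9][c:7]([N:5]=[N+:2]=[N-:8])c1`

Read the substituents off the drawing: an azide group sits on C7 of a pyridine ring, and the ring nitrogen N9 stands directly beside C7. The starting material is `COC(=O)c1cc[n:9][c:7]([N:5]=[N+:2]=[N-:8])c1`, and the whole change runs `COC(=O)c1cc[n:9][c:7]([N:5]=[N+:2]=[N-:8])c1>>COC(=O)c1cc[n:9]2[c:7](c1)[n:5][n:2][n:8]2`. As drawn, from left to right, this step is an azide-tetrazole ring closure.

Now the atoms, one by one. The azide chain runs N5, N2, N8, with N5 attached to C7, N2 in the middle carrying the formal positive charge and N8 at the free end carrying the formal negative charge. N9 carries no substituent in the starting material: it is a bare ring nitrogen, bonded only to C7 and to one ring carbon. The other ring neighbour of C7 is a carbon bearing hydrogen, and the next atom round is the carbon that bears the methyl ester group. That carbon stands opposite N9 across the six-membered ring.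

One new bond is drawn: N9-N8 forms, joining the free end of the azide chain to the ring nitrogen. Nothing is drawn as broken. The atoms N9, C7, N5, N2 and N8 now make a closed five-membered ring, with four nitrogens and one carbon. The product is `COC(=O)c1cc[n:9]2[n:8][n:2][n:5][c:7]2c1`, two fused rings that share the atoms N9 and C7. N9 now has three ring bonds, and the formal charges of the azide are gone from the drawing. C7-N5 and N2-N8 lie inside the new ring, and the drawing of the product leaves their orders open.

The ester group stays on its carbon, opposite N9, and the three ring carbons bearing hydrogen take no part in the drawn change. No atom is gained or lost, so the two structures are isomers. What share of its change has N9-N8 made at the saddle point, and where does that stand in its class?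

Counted from the minimum at the reactant end of the path, the energies are electronic, at B3LYP-D3(BJ)/def2-SVP in the gas phase; how far a bond has come is measured by the share made of its change in Wiberg bond order from end to end of the path. The step has a barrier of 20.8 kcal/mol and a reaction energy of +0.6 kcal/mol. The saddle point in numbers: N9-N8 1.98 Å (bond order 0.45). At the saddle point the forming bond has come 36% of its way; its class, 382 steps computed alike, has a median of 36%, with eight of ten from 23% to 39%: this step lies inside that span. Up to a reaction energy of +0.9 kcal/mol, their median, these steps make up the half with the lower reaction energies, with saddle points at a median of 25%; the other half at 38%: in this class the bonds have come less far at the saddle points of the steps with the lower reaction energies; this step is of the half with the lower reaction energies. Its class beside two others computed alike, in the order of their median reaction energies; each gives that median and the median of how far the bonds have come at the saddle points: 166 steps of the kind an intramolecular Diels-Alder reaction: -36.3 kcal/mol, 35%; 94 steps of the kind a six-electron ring closure of a dienylketene to a cyclohexa-2,4-dienone: -28.2 kcal/mol, 28%; this step's own class, 382 steps: +0.9 kcal/mol, 36%. On a next step of this step's class allow for 13 points to either side of the class's median: eight of ten or more of its steps lie within that; less far the lower that next step's reaction energy. This step's reaction energy is better taken from ωB97M-V/def2-TZVP, which on the same geometries gives -4.9 kcal/mol. In electronic energy the step is therefore downhill, not uphill. At ωB97M-V/def2-TZVP the median reaction energy for this step's class would be about -5 kcal/mol in place of +0.9 kcal/mol, so over half of the steps counted for it are downhill, not uphill.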